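Read from the structures as drawn, the four-carbon partner `N#C[C:9]([CH:5]=[CH2:7])=[CH2:8]` carries a cyano group on C9, one of its two inner carbons, while the other inner carbon, C5, bears only hydrogen; both of its ends, C7 and C8, are methylene carbons. The two-carbon partner `CC(=O)/[CH:3]=[CH:1]/Cl` has an acetyl group on C3 and a chlorine atom on C1, on opposite sides of the double bond. In the product `CC(=O)[C@@H:3]1[CH2:7][CH:5]=[C:9](C#N)[CH2:8][C@H:1]1Cl` a six-membered carbocycle has closed. C7-C3 forms and C8-C1 forms. C5-C9 rises to a double bond, whereas C7-C5, C9-C8 and C3-C1 each drop to a single bond. The chlorine-bearing carbon is thus joined to the methylene end next to the cyano-substituted carbon, and the acetyl-bearing carbon to the other end.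

At the saddle point the reacting atoms form a ring of six atoms, with the four-carbon partner s-cis and the approach exo. Saddle point, reactants and product were optimised at B3LYP-D3(BJ)/def2-SVP, and every other level discussed below enters as a single point on those structures. What this case can show is limited to one matter. How high is the barrier at each level, and how far does each value stand from that of the geometry's own level? On conventions, the level is B3LYP-D3(BJ)/def2-SVP in the gas phase and the energies are given in electronic energy, unless something else is named; a barrier is counted from the separated molecules.

Starting with the geometry's own level, the calculation finds a barrier in electronic energy above the separated molecules at B3LYP-D3(BJ)/def2-SVP in the gas phase that comes to 10.1 kcal/mol. With the dispersion term left out, the same step has a barrier in electronic energy above the separated molecules at B3LYP/def2-SVP//B3LYP-D3(BJ)/def2-SVP in the gas phase that comes to 20.9 kcal/mol. Keeping the term and changing the basis set leads to a barrier in electronic energy above the separated molecules at B3LYP-D3(BJ)/def2-TZVP//B3LYP-D3(BJ)/def2-SVP in the gas phase that comes to 14.1 kcal/mol. The next level in the series yields a barrier in electronic energy above the separated molecules at M06-2X/6-311+G(d,p)//B3LYP-D3(BJ)/def2-SVP in the gas phase that comes to 14.2 kcal/mol. The two remaining levels return a barrier in electronic energy above the separated molecules at ωB97M-V/def2-TZVP//B3LYP-D3(BJ)/def2-SVP in the gas phase that comes to 17.5 kcal/mol and a barrier in electronic energy above the separated molecules at ωB97X-D/def2-TZVP//B3LYP-D3(BJ)/def2-SVP in the gas phase that comes to 18.8 kcal/mol.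

The reaction energies form a separate set. The computed values begin with a reaction energy in electronic energy between the separate, relaxed molecules of the two sides at B3LYP-D3(BJ)/def2-SVP in the gas phase that comes to -48.6 kcal/mol and a reaction energy in electronic energy between the separate, relaxed molecules of the two sides at B3LYP/def2-SVP//B3LYP-D3(BJ)/def2-SVP in the gas phase that comes to -39.9 kcal/mol. Then come a reaction energy in electronic energy between the separate, relaxed molecules of the two sides at B3LYP-D3(BJ)/def2-TZVP//B3LYP-D3(BJ)/def2-SVP in the gas phase that comes to -41.0 kcal/mol and a reaction energy in electronic energy between the separate, relaxed molecules of the two sides at M06-2X/6-311+G(d,p)//B3LYP-D3(BJ)/def2-SVP in the gas phase that comes to -50.2 kcal/mol. The series closes with a reaction energy in electronic energy between the separate, relaxed molecules of the two sides at ωB97M-V/def2-TZVP//B3LYP-D3(BJ)/def2-SVP in the gas phase that comes to -49.2 kcal/mol and a reaction energy in electronic energy between the separate, relaxed molecules of the two sides at ωB97X-D/def2-TZVP//B3LYP-D3(BJ)/def2-SVP in the gas phase that comes to -48.3 kcal/mol.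

The shifts of the barrier are taken in the same order of levels. As for dispersion, at B3LYP-D3(BJ)/def2-SVP, in electronic energy, the D3(BJ) dispersion term lowers the barrier, counted from the separated molecules, by 10.8 kcal/mol. In electronic energy in the gas phase, the change from B3LYP-D3(BJ)/def2-SVP to B3LYP-D3(BJ)/def2-TZVP//B3LYP-D3(BJ)/def2-SVP raises the barrier, counted from the separated molecules, by 4.0 kcal/mol. In electronic energy in the gas phase, the change from B3LYP-D3(BJ)/def2-SVP to M06-2X/6-311+G(d,p)//B3LYP-D3(BJ)/def2-SVP raises the barrier, counted from the separated molecules, by 4.1 kcal/mol. In electronic energy in the gas phase, the change from B3LYP-D3(BJ)/def2-SVP to ωB97M-V/def2-TZVP//B3LYP-D3(BJ)/def2-SVP raises the barrier, counted from the separated molecules, by 7.4 kcal/mol. In electronic energy in the gas phase, the change from B3LYP-D3(BJ)/def2-SVP to ωB97X-D/def2-TZVP//B3LYP-D3(BJ)/def2-SVP raises the barrier, counted from the separated molecules, by 8.7 kcal/mol.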